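Bonds to make and break in `FC(F)(F)[C:1]#[CH:4].C[S:8][OH:9]>>C[S@@:8](/[CH:4]=[CH:1]/C(F)(F)F)=[O:9]`: C1-H9 forms, C4-S8 forms, O9-H9 breaks. Reading the left side: C1 carries the trifluoromethyl group, C4 is the terminal alkyne carbon with its own hydrogen, S8 carries a methyl group and O9, and H9 is bonded to O9. On the right, C4 is bonded to S8, the former H9 is bonded to C1, and C1-C4 is drawn double where it was drawn triple. The sulfur-oxygen link is drawn single on the left and double on the right. So one hydrogen moves from oxygen to carbon, and sulfur takes the other alkyne carbon. Two molecules go in, one comes out.

The step drawn here, read from left to right, is a syn addition of a sulfenic acid to an alkyne over five centres, giving the vinyl sulfoxide.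

Questions for myself. How high is the saddle point of this step? How far does that figure move from one kind of energy to the next, and in which direction? What does the standard state do to it? And where does the step end up?

Start from the bare electronic energy. Convention for these notes: the level is ωB97M-V/def2-TZVP//B3LYP-D3(BJ)/def2-SVP in the gas phase and the energies are given in electronic energy, unless something else is named; a barrier is counted from the separated molecules. The saddle point comes out with a barrier of 8.7 kcal/mol in electronic energy above the separated molecules at ωB97M-V/def2-TZVP//B3LYP-D3(BJ)/def2-SVP in the gas phase.

Next on the ladder is zero-point energy. That version is a barrier of 8.5 kcal/mol in electronic energy with zero-point energy above the separated molecules at ωB97M-V/def2-TZVP//B3LYP-D3(BJ)/def2-SVP in the gas phase. Going from electronic energy to electronic energy with zero-point energy at B3LYP-D3(BJ)/def2-SVP in the gas phase moves the barrier, counted from the separated molecules, by 0.2 kcal/mol, which counts as about the same.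

On the next rung the calculation lands on a barrier of 7.8 kcal/mol in enthalpy above the separated molecules at ωB97M-V/def2-TZVP//B3LYP-D3(BJ)/def2-SVP in the gas phase. Going from electronic energy to enthalpy at B3LYP-D3(BJ)/def2-SVP in the gas phase moves the barrier, counted from the separated molecules, by 0.9 kcal/mol, which counts as about the same.

Now free energy, with plain harmonic modes. For this kind I note a barrier of 19.5 kcal/mol in free energy (harmonic, 1 atm) above the separated molecules at ωB97M-V/def2-TZVP//B3LYP-D3(BJ)/def2-SVP in the gas phase. Going from electronic energy to free energy (harmonic, 1 atm) at B3LYP-D3(BJ)/def2-SVP in the gas phase raises the barrier, counted from the separated molecules, by 10.8 kcal/mol.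

Swap the harmonic treatment of the low modes for the one after Grimme, and the entry is a barrier of 20.4 kcal/mol in free energy (low modes after Grimme, 1 atm) above the separated molecules at ωB97M-V/def2-TZVP//B3LYP-D3(BJ)/def2-SVP in the gas phase. Going from electronic energy to free energy (low modes after Grimme, 1 atm) at B3LYP-D3(BJ)/def2-SVP in the gas phase raises the barrier, counted from the separated molecules, by 11.7 kcal/mol.

Then the reference state. A standard state is the reference at which each species is taken to stand when its free energy is quoted, and for a solute that reference is a fixed concentration, not a fixed gas pressure.

Back with harmonic modes on the molar reference, I write down a barrier of 17.6 kcal/mol in free energy (harmonic, 1 M) above the separated molecules at ωB97M-V/def2-TZVP//B3LYP-D3(BJ)/def2-SVP in the gas phase. Going from electronic energy to free energy (harmonic, 1 M) at B3LYP-D3(BJ)/def2-SVP in the gas phase raises the barrier, counted from the separated molecules, by 8.9 kcal/mol.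

Low modes after Grimme on the molar reference complete the ladder, with a barrier of 18.5 kcal/mol in free energy (low modes after Grimme, 1 M) above the separated molecules at ωB97M-V/def2-TZVP//B3LYP-D3(BJ)/def2-SVP in the gas phase. Going from electronic energy to free energy (low modes after Grimme, 1 M) at B3LYP-D3(BJ)/def2-SVP in the gas phase raises the barrier, counted from the separated molecules, by 9.8 kcal/mol.

That leaves the far end of the path, the vinyl sulfoxide `C[S@](=O)/C=C/C(F)(F)F`. The step comes with a reaction energy of -25.6 kcal/mol in electronic energy between the minima at the two ends of the path at B3LYP-D3(BJ)/def2-SVP in the gas phase. The path closes with a reaction energy of -33.8 kcal/mol in electronic energy between the minima at the two ends of the path at ωB97M-V/def2-TZVP//B3LYP-D3(BJ)/def2-SVP in the gas phase.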